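The bonds to be made and broken are named by the atom labels of the reaction as drawn: `Fc1c(F)c(F)c([N+:9]([CH-:7][CH:1]=[CH2:8])=[CH2:5])c(F)c1F>>Fc1c(F)c(F)c([N:9]2[CH:7]=[CH:1][CH2:8][CH2:5]2)c(F)c1F`. As drawn, from left to right, this step is a 1,5-electrocyclisation of a C-vinyl azomethine ylide. One new bond forms, C5-C8, and no bond is drawn as broken outright. The reactant is an open chain of five atoms with C5 and C8 at its ends. N9, the one nitrogen of that chain, bears a formal positive charge and a pentafluorophenyl group, and it is double-bonded to C5. C5 is a methylene carbon with two hydrogens and no further substituent. C7 bears one hydrogen and a formal negative charge, and it is singly bonded to N9 and to C1. C1 bears one hydrogen and is double-bonded to C8, a methylene carbon that also has no further substituent. With the new bond between the two chain ends, N9-C5 drops to a single bond, C1-C8 drops to a single bond, and C7-C1 rises to a double bond. The product carries no formal charge on any atom and contains a five-membered ring of N9, C7, C1, C8 and C5. That ring holds one carbon-carbon double bond, and the pentafluorophenyl group on N9 is its one substituent. As its zero a barrier has the reactant at its lowest located minimum; the barriers told here are electronic energies, all at B3LYP-D3(BJ)/def2-SVP; every structure stays as optimised in the gas phase; a solvent model changes the energy alone. This step's barrier stands at 9.0 kcal/mol in a conductor-like polarizable continuum model of acetonitrile and at 8.4 kcal/mol in the SMD (solvation model based on density) continuum model of acetonitrile, a shift of -0.6 kcal/mol with the change of model. With 169 steps of this class counted, the median of the shifts is -0.5 kcal/mol, and -0.6 kcal/mol to -0.3 kcal/mol is the span of eight in ten; this step, itself counted, lies at the lower edge of that span. Turning to a further step of this class, its barrier in the conductor-like model of acetonitrile less 0.5 kcal/mol stands for the one in the SMD model of acetonitrile; the margin on that is 0.2 kcal/mol, the farthest that the span runs from its median; such a margin leaves each model's own error aside. Taking this step as the case, 9.0 kcal/mol less 0.5 kcal/mol is 8.5 kcal/mol, and the calculation in the SMD model of acetonitrile has 8.4 kcal/mol; the gap, 0.1 kcal/mol, lies inside the margin; the barrier in the conductor-like model of acetonitrile, left as it is, lies 0.6 kcal/mol from the value computed in the SMD model of acetonitrile.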